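On seeing the two structures, the forecaster thought of a difficult step. The step in question is `CO[c:6]1[cH:5][cH:3]o[cH:7]1.Fc1cc(F)cc(C[CH:1]=[O:2])c1>>CO[C:6]1=[CH:5][C@@H:3]2O[C@H:7]1[O:2][C@@H:1]2Cc1cc(F)cc(F)c1`. As drawn, from left to right, this step is a hetero-Diels-Alder reaction of a diene with a heterodienophile. Partner A is `CO[c:6]1[cH:5][cH:3]o[cH:7]1`, which bears C3, C5, C6 and C7, and partner B is `[O:2]=[CH:1]Cc1cc(F)cc(F)c1`, which bears C1 and O2. Two bonds form, C3-C1 and C7-O2, and they join C3 and C7 of the five-membered ring to the carbon and the oxygen of the carbonyl group. The methoxy group stands on C6, next to C7, and the difluorophenyl ring is attached to C1 through a methylene group. In the drawn product, C5-C6 gains double-bond character and C1-O2 drops to a single bond.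

The forecaster reasoned that the ring of partner A would have to surrender its stabilisation. It argued that a carbonyl group without activation should be a poor reaction partner. Joining two molecules should add a further cost in free energy. All of these costs were expected to enter the barrier. The forecaster judged C1 to be the electrophilic atom, so C3-C1 should be the more advanced bond. O2 should be nucleophilic rather than electrophilic, so C7-O2 was expected to stay noticeably longer. The forecaster argued that the uphill thermodynamics of the addition should keep the transition state from being early. It concluded that the transition state would be central.

The search for the saddle point ends at a structure with a single imaginary frequency of 474i cm-1, and the path has a single stage. For the energies that come next, energies are given in free energy (low modes after Grimme, 1 atm) at PBE0-D3(BJ)/def2-TZVP//B3LYP-D3(BJ)/def2-SVP in the gas phase and a barrier is counted from the separated molecules, unless something else is named. Electronic energy is the plainest measure of the climb, and here the calculation arrives at a 17.9 kcal/mol barrier at B3LYP-D3(BJ)/def2-SVP in the gas phase, in electronic energy, above the separated molecules. The step as a whole, with the free-energy terms included, comes out at a 36.0 kcal/mol barrier at PBE0-D3(BJ)/def2-TZVP//B3LYP-D3(BJ)/def2-SVP in the gas phase, in free energy (low modes after Grimme, 1 atm), above the separated molecules. The blind forecast of 32.0 kcal/mol for the barrier in free energy (low modes after Grimme, 1 atm) above the separated molecules at PBE0-D3(BJ)/def2-TZVP//B3LYP-D3(BJ)/def2-SVP in the gas phase turned out 4.0 kcal/mol too low. Between the two sides of the equation, the computed figure is a reaction energy of 12.9 kcal/mol at PBE0-D3(BJ)/def2-TZVP//B3LYP-D3(BJ)/def2-SVP in the gas phase, in free energy (low modes after Grimme, 1 atm), between the separate, relaxed molecules of the two sides.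

What does reaching the saddle point cost each of the two molecules? The electronic distortion energy of partner B at B3LYP-D3(BJ)/def2-SVP in the gas phase, 23.5 kcal/mol, is smaller than that of partner A, 31.0 kcal/mol. Set against those costs, the calculation reports an electronic interaction energy of -36.5 kcal/mol between the two distorted partners at the transition state at B3LYP-D3(BJ)/def2-SVP in the gas phase. The frontier orbitals of the separate partners give a further view of the pair. Partner A has the HOMO of partner A at -5.9 eV at B3LYP-D3(BJ)/def2-SVP, and partner B has the LUMO of partner B at -1.0 eV at B3LYP-D3(BJ)/def2-SVP. The gap from the HOMO of partner B to the LUMO of partner A at B3LYP-D3(BJ)/def2-SVP, 7.3 eV, is larger than the gap from the HOMO of partner A to the LUMO of partner B at B3LYP-D3(BJ)/def2-SVP, 4.9 eV.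

The two new bonds can now be taken one at a time. The product end of the path has C3-C1 measuring 1.57 Å at the product end of the path, and the optimised saddle point has C3-C1 measuring 1.83 Å at the transition state. The forecast of 2.05 Å for C3-C1 turned out 0.22 Å too long. At the oxygen terminus, the corresponding pair is C7-O2 measuring 1.45 Å at the product end of the path and C7-O2 measuring 2.04 Å at the transition state. The forecast of 2.25 Å for C7-O2 turned out 0.21 Å too long.

Lengths are one measure of these bonds, and electron counts are another. Here, charges are IAO charges and bond orders are Wiberg bond orders in the IAO basis, at B3LYP-D3(BJ)/def2-SVP. Between the partners, partner A has given up 0.33 e of charge at the transition state, and partner B has taken up 0.33 e of charge at the transition state. Atom by atom, C7 goes from -0.06 e on C7 at the reactant end of the path to 0.13 e on C7 at the transition state, and O2 goes from -0.38 e on O2 at the reactant end of the path to -0.51 e on O2 at the transition state. Within the ring of partner A, the saddle point has a bond order of 1.51 for C5-C6, a bond order of 1.18 for C3-C5 and a bond order of 1.20 for C6-C7. The carbonyl group of partner B shows a bond order of 1.32 for C1-O2. For the bonds being made, the bond order of C7-O2 at the transition state, 0.35, is smaller than that of C3-C1, 0.63.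

How far has each new bond come on its way to the product? C3-C1 has covered 67% of the way to its product bond order at the transition state, and C7-O2 has covered 38% of the way to its product bond order. On average the two forming bonds stand at 53% of their change in bond order. The blind forecast that the transition state would be central holds: this is a central transition state.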